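`Cc1cccc([C:3]#[N+:2][S-:8])c1.C[C:7]#[CH:9]`

The bonds to be made are C3-C9 and S8-C7, and no bond is broken outright in `Cc1cccc([C:3]#[N+:2][S-:8])c1.C[C:7]#[CH:9]>>Cc1cccc(-[c:3]2[n:2][s:8][c:7](C)[cH:9]2)c1`. C3-N2 is a triple bond in the reactant and drops to a double bond in the product, with the ring written in alternating single and double bonds. C9-C7 is likewise a triple bond in the reactant and drops to a double bond in the product. One reactant is a nitrile sulfide, a chain of C3, N2 and S8 with a formal positive charge on N2 and a formal negative charge on S8. C3 carries an aryl ring, which has a methyl group meta to C3. The other reactant is propyne, whose triple bond joins C7, the carbon with the methyl group, to C9, the carbon with the hydrogen. Three atoms of one reactant and two of the other make up the new ring. The product is an isothiazole, a five-membered ring in which sulfur and nitrogen are bonded to each other. Read round the ring, the atoms run C3, N2, S8, C7, C9 and back to C3, so the nitrogen-sulfur bond of the reactant stays in place and the two new bonds close the circle. The drawn orientation puts S8 on C7 and C3 on C9. The methyl group of propyne thus stands next to sulfur in the product, and the hydrogen stands on the carbon between C7 and C3. N2 and S8 are neutral as drawn in the product, so the formal charges of the reactant are gone. The aryl ring stays attached at C3, and none of its bonds changes. How high is the saddle point at which C3-C9 and S8-C7 form?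

Each number in a solvent rests on single points at the gas-phase geometries, in electronic energy at B3LYP-D3(BJ)/def2-SVP, and is set against the gas phase; the barrier is counted from the complex of the two partners; up to 0.5 kcal/mol counts as about the same. The calculation gives this step a barrier of 14.1 kcal/mol in the gas phase. In acetonitrile the conductor-like model raises the barrier by 1.2 kcal/mol and SMD raises it by 1.2 kcal/mol. In toluene the conductor-like model raises the barrier by 0.6 kcal/mol and SMD raises it by 0.8 kcal/mol. In the conductor-like model the barrier comes out 0.6 kcal/mol higher in acetonitrile than in toluene. The charges are IAO charges. The labelled atoms are, as drawn, C3, N2 and S8 of the nitrile sulfide and C7 and C9 of propyne; at them C3-C9 and S8-C7 form, and C3-N2 and C9-C7 each drop to a double bond. Signs aside, the labelled atoms bear about as much charge at the transition state as at the reactant end of the path. In every 100 steps computed alike whose labelled atoms bear about as much charge, signs aside, at the transition state, acetonitrile in the conductor-like model lowers the barrier in 48, raises it in 17 and leaves it about the same in 35: this step belongs to the 17 with the higher barrier; in SMD acetonitrile raises this step's barrier.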